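`O=[N+]([O-])c1cccc([S@@:1]([CH2:5][CH:3]=[CH2:8])=[O:6])c1`

Notes to self on one allyl aryl sulfoxide. As drawn, the reacting sulfur S1 carries three groups: an aryl ring, the oxygen O6 on a double bond, and the methylene carbon C5. Next along the chain from C5 comes the alkene carbon C3, which bears one hydrogen and is double-bonded to the terminal methylene carbon C8. The aryl ring has a nitro group meta to sulfur, so one ring carbon separates the two substituted positions on the short way round. S1 is a stereocentre, and its configuration is drawn. The whole step, with labels: `O=[N+]([O-])c1cccc([S@@:1]([CH2:5][CH:3]=[CH2:8])=[O:6])c1>>O=[N+]([O-])c1cccc([S:1][O:6][CH2:8][CH:3]=[CH2:5])c1`.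

The step drawn here, read from left to right, is a [2,3]-sigmatropic rearrangement of an allylic sulfoxide or selenoxide (the Mislow-Evans type).

One molecule goes in and one comes out, and the two are isomers. Five bonds change, all within the chain of S1, O6, C8, C3 and C5. C8-O6 forms, joining the sulfoxide oxygen to the terminal alkene carbon. C5-S1 breaks, so sulfur loses the methylene carbon that it held in the reactant. C3-C5 rises to a double bond, and C8-C3 drops to a single bond. S1-O6 also drops to a single bond. At the saddle point, the reacting atoms form a ring of five atoms. The bond from sulfur to the aryl ring stands on neither side of the change, and the nitro group is also untouched. New in the product is an oxygen bridge between sulfur and carbon. Sulfur now has two neighbours, the aryl ring and O6, and carries no stereo mark, while the alkene is now at the C5 end.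

On geometries from B3LYP-D3(BJ)/def2-SVP throughout: electronic energies in the gas phase, with barriers from the reactant at its lowest located minimum. This step's barrier reads 22.6 kcal/mol at M06-2X/def2-TZVP and 23.5 kcal/mol at ωB97M-V/def2-TZVP, a move by +0.9 kcal/mol. That move has a median of +0.4 kcal/mol in its class (99 steps computed alike) and runs from -0.2 kcal/mol to +1.0 kcal/mol in eight of ten: this step lies inside that span. The class's median move, +0.4 kcal/mol, is small: what counts on a next step of this class computed alike is the allowance: the barrier at M06-2X/def2-TZVP with the median added came within 0.6 kcal/mol of the barrier at ωB97M-V/def2-TZVP in eight of ten or more of these steps. This step's own sum, 23.0 kcal/mol, misses its barrier at ωB97M-V/def2-TZVP by 0.5 kcal/mol: within the allowance; with nothing added the two barriers lie 0.9 kcal/mol apart; this step is one of the 99 steps counted.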